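In the reactant `CC(=O)OC[C:8](=[S:5])[O:4][c:9]1ccccc1`, the carbon C9 belongs to a phenyl ring and is bonded to O4. O4 sits on C8, which carries a double bond to S5 and, as its third neighbour, a methylene group bearing an acetate ester. The step under study is `CC(=O)OC[C:8](=[S:5])[O:4][c:9]1ccccc1>>CC(=O)OC[C:8]([S:5][c:9]1ccccc1)=[O:4]`. On the right of the arrow the phenyl ring sits on S5 and C8 carries a double bond to O4, while the methylene group and the acetate ester appear unchanged on both sides. The drawing demands that C9-S5 forms and C9-O4 breaks; O4-C8 rises to a double bond and C8-S5 drops to a single bond. The step drawn here, read from left to right, is a 1,3 shift of an aryl group from oxygen to sulfur in O-aryl thiono compounds.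

The saddle point and the minima on both sides were optimised at B3LYP-D3(BJ)/def2-SVP, and every other level used here is a single point on those geometries. How high is the barrier to this shift? How far does that number differ from one level to the next? And what happens to the reaction energy on the same structures?

What follows is electronic energy at B3LYP-D3(BJ)/def2-SVP in the gas phase, with each barrier counted from the reactant at its lowest located minimum, wherever nothing else is named.

The first level to take up carries the same functional with another basis set and leaves out the dispersion term. From B3LYP-D3(BJ)/def2-SVP to B3LYP/6-31G(d)//B3LYP-D3(BJ)/def2-SVP the barrier, counted from the reactant at its lowest located minimum, moves by 0.5 kcal/mol: the two values count as about the same; both barriers are in electronic energy in the gas phase. The next level keeps the basis set of the geometry's own level and leaves out the dispersion term alone. At B3LYP-D3(BJ)/def2-SVP, in electronic energy, the D3(BJ) dispersion term moves the barrier, counted from the reactant at its lowest located minimum, by 0.0 kcal/mol: the two values count as about the same. Two further levels share a functional of their own and differ in basis set. For the first of them, from B3LYP-D3(BJ)/def2-SVP to M06-2X/6-311+G(d,p)//B3LYP-D3(BJ)/def2-SVP the barrier, counted from the reactant at its lowest located minimum, rises by 4.1 kcal/mol; both barriers are in electronic energy in the gas phase. For the second, from B3LYP-D3(BJ)/def2-SVP to M06-2X/6-31G(d)//B3LYP-D3(BJ)/def2-SVP the barrier, counted from the reactant at its lowest located minimum, rises by 6.2 kcal/mol; both barriers are in electronic energy in the gas phase. The last level changes functional and basis set at once. For this level, from B3LYP-D3(BJ)/def2-SVP to ωB97X-D/def2-TZVP//B3LYP-D3(BJ)/def2-SVP the barrier, counted from the reactant at its lowest located minimum, rises by 1.9 kcal/mol; both barriers are in electronic energy in the gas phase.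

The barriers themselves come next, in the same order of levels, with the geometry's own level at the head. Level after level on the same structures (the saddle point and the minima on both sides, from B3LYP-D3(BJ)/def2-SVP), the barrier in electronic energy above the reactant at its lowest located minimum in the gas phase reads 42.9 kcal/mol at B3LYP-D3(BJ)/def2-SVP, 42.4 kcal/mol at B3LYP/6-31G(d), 42.9 kcal/mol at B3LYP/def2-SVP, 47.0 kcal/mol at M06-2X/6-311+G(d,p), 49.1 kcal/mol at M06-2X/6-31G(d) and 44.8 kcal/mol at ωB97X-D/def2-TZVP.

Now the energy of the product against the reactant, in the same order. The optimised structures give a -10.4 kcal/mol reaction energy at B3LYP-D3(BJ)/def2-SVP in the gas phase, in electronic energy, between the reactant and the product, each at its lowest located minimum. Next stands a -9.6 kcal/mol reaction energy at B3LYP/6-31G(d)//B3LYP-D3(BJ)/def2-SVP in the gas phase, in electronic energy, between the reactant and the product, each at its lowest located minimum. Beside it stands a -10.2 kcal/mol reaction energy at B3LYP/def2-SVP//B3LYP-D3(BJ)/def2-SVP in the gas phase, in electronic energy, between the reactant and the product, each at its lowest located minimum. The following single point gives a -10.1 kcal/mol reaction energy at M06-2X/6-311+G(d,p)//B3LYP-D3(BJ)/def2-SVP in the gas phase, in electronic energy, between the reactant and the product, each at its lowest located minimum. Then comes a -7.9 kcal/mol reaction energy at M06-2X/6-31G(d)//B3LYP-D3(BJ)/def2-SVP in the gas phase, in electronic energy, between the reactant and the product, each at its lowest located minimum. The series closes with a -12.3 kcal/mol reaction energy at ωB97X-D/def2-TZVP//B3LYP-D3(BJ)/def2-SVP in the gas phase, in electronic energy, between the reactant and the product, each at its lowest located minimum.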